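What is actually on the page? The step is drawn as `CC[N-:6]/[N+:2](C)=[N:7]/C.COC(=O)[CH:3]=[CH2:1]>>CC[N:6]1[N:2](C)[N:7](C)[C@@H:3](C(=O)OC)[CH2:1]1`. N6 carries an ethyl group and the formal negative charge, N2 carries a methyl group and the formal positive charge, and N7 carries a methyl group. On the other partner, C3 bears the ester group and C1 is a methylene end. N7-C3 forms and N6-C1 forms, C3-C1 and N2-N7 each drop to a single bond, and a five-membered ring closes through N6, N2, N7, C3 and C1.

The step drawn here, read from left to right, is a 1,3-dipolar cycloaddition of an azimine to an alkene.

What has to be known before any barrier is quoted? First, where the geometries come from. The saddle point and the minima on both sides were optimised at B3LYP-D3(BJ)/def2-SVP, in the gas phase. At the saddle point the reacting atoms form a ring of five atoms, and the arrangement is endo, with the ester carbonyl group s-cis to the C3-C1 double bond. Every other level here is a single point on those geometries. So the open question is this: how far does the number differ from level to level?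

What follows is electronic energy at B3LYP-D3(BJ)/def2-SVP in the gas phase wherever nothing else is named, with each barrier counted from the separated molecules.

What does a change of basis set alone do? In electronic energy in the gas phase, the change from B3LYP-D3(BJ)/def2-SVP to B3LYP-D3(BJ)/6-31G(d)//B3LYP-D3(BJ)/def2-SVP moves the barrier, counted from the separated molecules, by 0.3 kcal/mol, which counts as about the same. And the dispersion term? At B3LYP-D3(BJ)/def2-SVP, in electronic energy, the D3(BJ) dispersion term lowers the barrier, counted from the separated molecules, by 10.4 kcal/mol. What happens when the dispersion term and the basis set both change? In electronic energy in the gas phase, the change from B3LYP-D3(BJ)/def2-SVP to B3LYP/6-31G(d)//B3LYP-D3(BJ)/def2-SVP raises the barrier, counted from the separated molecules, by 10.7 kcal/mol. Next, a different functional on the same basis set: in electronic energy in the gas phase, the change from B3LYP-D3(BJ)/def2-SVP to ωB97X-D/def2-SVP//B3LYP-D3(BJ)/def2-SVP raises the barrier, counted from the separated molecules, by 2.6 kcal/mol. Then a different functional and a different basis set at once: in electronic energy in the gas phase, the change from B3LYP-D3(BJ)/def2-SVP to M06-2X/def2-TZVP//B3LYP-D3(BJ)/def2-SVP raises the barrier, counted from the separated molecules, by 4.8 kcal/mol.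

Those are differences, and a sceptic asks for the barriers behind them. The calculation starts from a barrier of 8.8 kcal/mol in electronic energy above the separated molecules at B3LYP-D3(BJ)/def2-SVP in the gas phase. Next comes a barrier of 9.1 kcal/mol in electronic energy above the separated molecules at B3LYP-D3(BJ)/6-31G(d)//B3LYP-D3(BJ)/def2-SVP in the gas phase. Then comes a barrier of 19.2 kcal/mol in electronic energy above the separated molecules at B3LYP/def2-SVP//B3LYP-D3(BJ)/def2-SVP in the gas phase, and then a barrier of 19.5 kcal/mol in electronic energy above the separated molecules at B3LYP/6-31G(d)//B3LYP-D3(BJ)/def2-SVP in the gas phase. The two remaining levels give a barrier of 11.4 kcal/mol in electronic energy above the separated molecules at ωB97X-D/def2-SVP//B3LYP-D3(BJ)/def2-SVP in the gas phase and a barrier of 13.7 kcal/mol in electronic energy above the separated molecules at M06-2X/def2-TZVP//B3LYP-D3(BJ)/def2-SVP in the gas phase.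

What about the far end of the step, the ring itself? The calculation assigns the step a reaction energy in electronic energy between the separate, relaxed molecules of the two sides at B3LYP-D3(BJ)/def2-SVP in the gas phase that comes to -28.3 kcal/mol. Next comes a reaction energy in electronic energy between the separate, relaxed molecules of the two sides at B3LYP-D3(BJ)/6-31G(d)//B3LYP-D3(BJ)/def2-SVP in the gas phase that comes to -27.5 kcal/mol. Then stands a reaction energy in electronic energy between the separate, relaxed molecules of the two sides at B3LYP/def2-SVP//B3LYP-D3(BJ)/def2-SVP in the gas phase that comes to -18.8 kcal/mol, and then a reaction energy in electronic energy between the separate, relaxed molecules of the two sides at B3LYP/6-31G(d)//B3LYP-D3(BJ)/def2-SVP in the gas phase that comes to -18.0 kcal/mol. The two remaining levels give a reaction energy in electronic energy between the separate, relaxed molecules of the two sides at ωB97X-D/def2-SVP//B3LYP-D3(BJ)/def2-SVP in the gas phase that comes to -36.0 kcal/mol and a reaction energy in electronic energy between the separate, relaxed molecules of the two sides at M06-2X/def2-TZVP//B3LYP-D3(BJ)/def2-SVP in the gas phase that comes to -29.3 kcal/mol.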